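Two bonds form and two break in the step drawn as `CO[C@](c1cncn1C[C@@H]1CCC(=O)N1Cc1ccccc1)([O-:7])[NH+:9]1CCCC1.c1cc[nH:4][c:3](=[O:5])c1>>CO[C@](c1cncn1C[C@@H]1CCC(=O)N1Cc1ccccc1)([OH:7])[N:9]1CCCC1.c1cc[n:4][c:3]([OH:5])c1`: O7-H4 and H9-O5 are made, while N9-H9 and N4-H4 are lost. The drawing shows a proton relay via 2-pyridone that turns a zwitterionic tetrahedral adduct into the neutral form.

In the substrate, the tetrahedral carbon carries a methoxy group, a carbon of the imidazole ring, the oxygen O7 with a formal negative charge, and N9, the pyrrolidine nitrogen, with a formal positive charge and the hydrogen H9. The imidazole nitrogen next to that ring carbon bears a methylene link to a lactam ring, whose own nitrogen holds a benzyl group. The pyridone holds H4 on N4, and O5 is its carbonyl oxygen on C3. Each partner gives one hydrogen and takes one: H4 goes from N4 to O7, and H9 goes from N9 to O5. In the products, N9 is neutral, O7 carries the former H4, and the ring has become a hydroxypyridine with the former H9 on O5.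

What remains open is how the saddle point divides these changes. How far does each hydrogen stand from its old partner and its new one there? What bond orders go with those lengths, and what of the carbonyl bond O5-C3?

For H4, the saddle point shows N4-H4 of length 1.34 Å at the saddle and O7-H4 measuring 1.15 Å at the transition state. For H9, it shows N9-H9 measuring 1.10 Å in the transition structure and H9-O5 measuring 1.48 Å in the transition structure. As references for the bonds that break, the computation returns N4-H4 measuring 1.05 Å at the reactant end and N9-H9 measuring 1.04 Å at the path's start. As references for the bonds that form, it has O7-H4 measuring 0.99 Å at the path's end and H9-O5 measuring 1.00 Å at the path's product end.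

In what comes next, GFN2-xTB provided the bond orders, of Wiberg's kind. For H4, the saddle point has N4-H4 with a bond order of 0.37 in the transition state and O7-H4 with a bond order of 0.50. For H9, it has N9-H9 with a bond order of 0.69 and H9-O5 with a bond order of 0.20. The carbonyl bond, drawn double in the pyridone and single in the hydroxypyridine, appears as O5-C3 with a bond order of 1.38.

How high is the saddle point, and where does the step finish? As for the energies, barriers count from the starting minimum, as gas-phase free energy (Grimme's treatment of low modes, 1 atm and 298 K), where nothing else is named; in that minimum the molecules lie together as one complex. OrbMol v2 (a neural network potential) gave both geometries and energies. The relay has a barrier of 1.7 kcal/mol. The step closes with a reaction energy of -0.8 kcal/mol between the minima at either end, with the products still together as one complex. The path was followed from one initial conformer. The potential aims to copy ωB97M-V in def2-TZVPD. To agree with DFT on like steps, the energy of the saddle point was lowered by three tenths of a kcal/mol.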